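`C[N:9]1[C:4](=[O:2])[C:1](=O)[CH:5]=[C:8]1c1ccc([N+](=O)[O-])cc1>>C/[N:9]=[C:8](\c1ccc([N+](=O)[O-])cc1)[CH:5]=[C:1]=O.[C-:4]#[O+:2]`

`C[N:9]1[C:4](=[O:2])[C:1](=O)[CH:5]=[C:8]1C(F)(F)F>>C/[N:9]=[C:8](\C(F)(F)F)[CH:5]=[C:1]=O.[C-:4]#[O+:2]`

Read from left to right, both reactions drawn here are of one class: each is a loss of carbon monoxide from a pyrrole-2,3-dione to an imidoylketene.

The single change between the two structures is the group on C8: a 4-nitrophenyl group in the 4-nitrophenyl member, a trifluoromethyl group in the trifluoromethyl member. The 4-nitrophenyl group is a benzene ring bonded to C8 through one ring carbon, with the nitro group on the ring carbon opposite. The trifluoromethyl group is one carbon with three fluorines, bonded to C8. All else is drawn alike.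

Each reactant is a five-membered ring of one nitrogen and four carbons. Going round it: N9 bears a methyl group; C4 is a carbonyl carbon with O2; C1 is the neighbouring carbonyl carbon; C5 bears the one ring hydrogen; C8 closes the ring back to N9. C5 and C8 share the ring's double bond.

In both members, two bonds break, N9-C4 and C4-C1, and the drawing has no new bond between separate atoms. Both broken bonds are at C4. N9-C8 rises to a double bond, C5-C8 drops to a single bond, C1-C5 rises to a double bond, and C4-O2 rises to a triple bond.

The changed group stands on neither broken bond. Its atom, C8, is bonded directly to N9, one end of N9-C4.

The products are carbon monoxide, made of C4 and O2, and an open chain with the methyl group on N9, the changed group on C8, and a ketene end at C1, which keeps its own oxygen.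

No structure is optimised anew for the other kind of energy: geometries and harmonic frequencies are those of B3LYP-D3(BJ)/def2-SVP; gaps of 1.0 kcal/mol or less are left uncalled; all barriers here come from one level, B3LYP-D3(BJ)/def2-SVP, in the gas phase; a barrier means, for both members, the height above the reactant at its lowest located minimum; 298.15 K and 1 atm, ideal gas, are the conditions of the free energies.

In electronic energy, the 4-nitrophenyl member has a barrier of 44.6 kcal/mol and the trifluoromethyl member one of 43.2 kcal/mol, a gap of 1.4 kcal/mol with the trifluoromethyl member as the lower.

In free energy one finds a barrier of 39.7 kcal/mol for the 4-nitrophenyl member and of 38.2 kcal/mol for the trifluoromethyl member; the trifluoromethyl member's is the lower by 1.5 kcal/mol.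

The barriers move by -4.9 kcal/mol for the 4-nitrophenyl member and by -5.0 kcal/mol for the trifluoromethyl member between electronic energy and free energy; with its sign, as the trifluoromethyl member's barrier less the 4-nitrophenyl member's, the gap reads -1.4 kcal/mol and then -1.5 kcal/mol: a move of 0.1 kcal/mol.

With 218 pairs of 155 reactions of this class counted, the median size of a barrier's move is 4.6 kcal/mol, that of a gap's move 0.3 kcal/mol; 0.7 kcal/mol or less is the move of eight gaps in ten; where the gap is called in electronic energy, in 152 pairs, the order holds in free energy in 146, turns in none and is too close to call in 6; this pair is one of those counted.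

Turning to a further pair of the class, take the gap in electronic energy as the estimate of the gap in free energy, usually to within 0.7 kcal/mol; a barrier by itself moves by 4.6 kcal/mol in the median, at least twice as far as a gap (0.3 kcal/mol); how true the harmonic treatment is lies outside these numbers.

This pair's gap moves by 0.1 kcal/mol, within the allowance of 0.7 kcal/mol; the trifluoromethyl member has the lower barrier in electronic energy and in free energy alike: the order holds.

How often such an estimate holds was counted on some computed cases of the class; for further cases it may hold less often.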